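`CCO[C:1](=[CH2:9])[CH2:4][S@+:3](C)[CH-:2]C(=O)OC`

C9-C2 has to be made and C4-S3 has to be broken in this reaction: `CCO[C:1](=[CH2:9])[CH2:4][S@+:3](C)[CH-:2]C(=O)OC>>CCO[C:1]([CH2:9][C@@H:2](C(=O)OC)[S:3]C)=[CH2:4]`. As drawn, from left to right, this step is a [2,3]-sigmatropic rearrangement of an allylic sulfonium or ammonium ylide. The reactant is a single molecule that carries both formal charges: S3 is positive and C2, bonded to it, is negative. S3 bears a methyl group besides C2 and C4, and it is a stereocentre as drawn. C2 bears one hydrogen and a methyl ester group. C4 is a methylene carbon linking S3 to C1. C1 bears an ethoxy group and a double bond to C9, a methylene end. The chain of reacting atoms runs C2, S3, C4, C1, C9, with the two carbons to be joined at its ends. C9-C2 forms, C4-S3 breaks, C1-C4 rises to a double bond and C9-C1 drops to a single bond. The product has no formal charges: S3 is a neutral sulfide sulfur, C2 is a stereocentre bearing C9, and C4 is now the methylene end of the double bond at C1. One level throughout, B3LYP-D3(BJ)/def2-SVP, gas phase, geometries and harmonic frequencies included; in this class one molecule passes through the saddle point; each barrier is taken from the reactant at its lowest located minimum. Zero-point energy is what a molecule's vibrations keep at absolute zero; a barrier takes in its change from starting point to saddle point. The correction of -0.9 kcal/mol carries this step's electronic barrier, 7.6 kcal/mol, to the barrier with zero-point energy, 6.7 kcal/mol. Four in five of 67 counted steps of the class show a correction from -1.5 kcal/mol to -0.6 kcal/mol, median -0.9 kcal/mol; this step's correction lies inside that range. Expect a further step's barrier with zero-point energy to be its electronic barrier less 0.9 kcal/mol, with a margin of 0.6 kcal/mol, as in at least four of five counted steps of the class. 7.6 kcal/mol less 0.9 kcal/mol leaves 6.7 kcal/mol; computed: 6.7 kcal/mol; the gap, 0.0 kcal/mol, lies inside the margin. On the same geometries the more reliable ωB97M-V/def2-TZVP gives this step an electronic barrier of 17.5 kcal/mol.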